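`CC[CH:7]=[C:6]=O.C[C:8](C)=[C:3]=O`

Bonds to sort out by label, C7-C3, C6-C8, C7-C6 and C8-C3, on this drawing: `CC[CH:7]=[C:6]=O.C[C:8](C)=[C:3]=O>>CC[C@H:7]1[C:6](=O)[C:8](C)(C)[C:3]1=O`. As drawn, from left to right, this step is a [2+2] cycloaddition of two ketenes to a cyclobutane-1,3-dione.

Left side, two separate molecules. `CC[CH:7]=[C:6]=O` is a ketene whose central carbon is C6, the one carrying oxygen, and whose outer carbon is C7, which bears an ethyl group and a hydrogen. `C[C:8](C)=[C:3]=O` is the partner ketene: C3 is its central carbon, again carrying oxygen, and C8 is its outer carbon, which bears two methyl groups. Right side, one molecule: `CC[CH:7]1[C:6](=O)[C:8](C)(C)[C:3]1=O`, with a four-membered carbon ring running C7, C6, C8, C3 and back to C7.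

Two bonds form, and both of them link the two ketenes. C7-C3 joins the outer carbon of the ethyl-bearing ketene to the central carbon of its partner. C6-C8 joins the central carbon of the ethyl-bearing ketene to the outer carbon of its partner. Inside each ketene, one bond changes: C7-C6 drops to a single bond, and C8-C3 drops to a single bond. No pair of atoms drawn as bonded on the left comes apart on the right. In the product, C7 is drawn with a stereo mark but is not a stereocentre, since its two ring branches differ only in their labels, and C8 carries no stereo mark.

The class is one in which two molecules become one; everything here is at B3LYP-D3(BJ)/def2-SVP in the gas phase, the geometries and harmonic frequencies too; the two reaction energies told here are taken between the separate, relaxed molecules of the two sides, as the product side's energy less the reactant side's; 298.15 K, every species an ideal gas at 1 atm. This step has an electronic reaction energy of -32.1 kcal/mol; in free energy it stands at -15.7 kcal/mol: a correction of +16.4 kcal/mol. By itself the entropy term is +13.9 kcal/mol: of two molecules' translation and rotation only one molecule's is left in the product; the remaining +2.5 kcal/mol of the correction comes from zero-point energy and thermal enthalpy. Taking every class together, over 22,021 computed steps in which two molecules become one, none larger than 28 non-hydrogen atoms, +18.1 kcal/mol is the median correction, and from +16.1 kcal/mol to +19.7 kcal/mol lie four in five; for a step whose class is not counted, that gives: electronic reaction energy plus 18.1 kcal/mol, margin 2.0 kcal/mol. That margin comes from the classes counted, most of them cycloadditions, and does not hold for every class: many steps that join two molecules add only about 15 kcal/mol. In this class by itself 52 steps are counted: a median correction of +16.6 kcal/mol, with four in five from +15.8 kcal/mol to +17.3 kcal/mol; the step told here stands inside that range. With the class known, add 16.6 kcal/mol to a further step's electronic reaction energy to get the one in free energy, with a margin of 0.8 kcal/mol, as far as that range reaches from the median; neither margin says how accurate a reaction energy is at this level: each measures the spread of the correction. Worked on this step, the rule by the count of molecules gives -14.0 kcal/mol; computed: -15.7 kcal/mol; 1.7 kcal/mol apart, inside the count's margin of 2.0 kcal/mol. By the class's rule the estimate is -32.1 kcal/mol plus 16.6 kcal/mol, or -15.5 kcal/mol: a gap of 0.2 kcal/mol to the computed -15.7 kcal/mol, inside that rule's margin of 0.8 kcal/mol; of the two the class's rule lands nearer.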